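In `C[N+:6](C)(C)[N-:5][C:7](=[O:1])[CH2:3]c1cccnc1>>C[N:6](C)C.c1cncc([CH2:3][N:5]=[C:7]=[O:1])c1`, the bonds to be made and broken are these: C3-N5 forms, C3-C7 breaks and N5-N6 breaks. As drawn, from left to right, this step is a Curtius-type rearrangement of an N-acyl aminimide, the carbon group passing from the acyl carbon to nitrogen as the tertiary amine leaves. In the reactant, N6 carries three methyl groups and a formal positive charge, and N5, bonded to it, carries a formal negative charge. N5 is also bonded to the carbonyl carbon C7, which has a double bond to O1 and a single bond to the methylene carbon C3. C3 bears a six-membered pyridine ring at a ring carbon with one carbon between it and the ring nitrogen. Of the two products, `C[N:6](C)C` is trimethylamine, with N6 neutral and bonded to its three methyl groups. The other, `[O:1]=[C:7]=[N:5][CH2:3]c1cccnc1`, is an isocyanate: N5 stands between C3 and C7, and C7 stands between N5 and O1. C7-N5 rises to a double bond. Barriers are heights above the reactant at its lowest located minimum; every structure stays as optimised in the gas phase; a solvent model changes the energy alone; all barriers rest on electronic energies from B3LYP-D3(BJ)/def2-SVP. This step's barrier stands at 37.2 kcal/mol in a conductor-like polarizable continuum model of acetonitrile and at 37.1 kcal/mol in the SMD (solvation model based on density) continuum model of acetonitrile, and the shift is -0.1 kcal/mol. Looking at all 33 counted steps of this class, the shift of the barrier has -0.3 kcal/mol as its median and -0.4 kcal/mol to -0.1 kcal/mol as the span of eight in ten; this step, itself counted, lies at the upper edge of that span. For a further step that belongs to this class, take 0.3 kcal/mol off the value in the conductor-like model of acetonitrile, and the result estimates that step's barrier in the SMD model of acetonitrile, the margin being 0.2 kcal/mol, the farthest that the span runs from its median; the margin takes up the spread of the shift: how near a continuum model comes to a real solvent is another matter; more than half of the median shift is margin here (0.2 kcal/mol of 0.3 kcal/mol): the direction carries to a further step, the size much less so. Worked through for this step, 37.2 kcal/mol less 0.3 kcal/mol equals 36.9 kcal/mol; the barrier computed in the SMD model of acetonitrile is 37.1 kcal/mol, a distance of 0.2 kcal/mol, inside the margin; with nothing taken off the gap would be 0.1 kcal/mol: on this step the rule does worse than leaving the barrier as it is.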